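On seeing the two structures, the forecaster thought of a ring closure in which a three-atom unit would add across a carbon-carbon double bond. What has to be settled before anything else is who is who: partner A is `COC(=O)[CH:3]=[N+:5]=[N-:6]`, which bears C3, N5 and N6, and partner B is `[CH2:4]=[C:8](C)[N+](=O)[O-]`, which bears C4 and C8. As drawn, C3 carries the ester group, C8 carries a methyl group and a nitro group, and C4 is a methylene end. C3-C8 forms and N6-C4 forms, so the product holds a ring of five atoms.

The forecaster mistook N6 for the nucleophilic end of its molecule (in a diazo compound that end is the carbon, here C3) and reasoned that C4 would be the electrophilic end of the other. It expected N6-C4 to be fairly short at the saddle point. The forecaster judged C3 and C8 to be a poor electronic pair, and it expected the two substituents on C8 to keep C3-C8 long. For the barrier, the forecaster assumed a low cost in electronic energy, and it expected a large entropic penalty for bringing two separate molecules together. The forecaster thought that the substitution at C8 and the pairing of C3 with C8 would push the value upward within its range. Since both new bonds should still be long and both molecules should be only mildly distorted, the forecaster expected an early transition state.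

What does the saddle point look like? The optimised structure has the reacting atoms in a ring of five, with C3-C8 at 2.26 Å at the transition state. The forecast of 2.45 Å for C3-C8 is 0.19 Å longer than the calculated value. And the other new bond? The same structure shows N6-C4 at 2.07 Å. On this distance, the forecast of 2.15 Å for N6-C4 is 0.08 Å longer than the calculated value and counts as a hit. For scale, the ring once closed has C3-C8 at 1.55 Å at the product end of the path and N6-C4 at 1.48 Å.

Is this a true saddle point, and what moves in it? It carries a single imaginary frequency of 448i cm-1, and of the stretching of the two forming bonds in the imaginary mode, C3-C8 makes up 54%.

Distances alone do not tell how much bonding there is, so a measure has to be named: the charges are IAO charges and the bond orders are of Wiberg's kind, in the IAO basis, at B3LYP-D3(BJ)/def2-SVP. By that measure C3-C8 has made 35% of its change in bond order at the transition state, and N6-C4 has made 42% of its change in bond order. Across both, the two forming bonds have made 38% of their change in bond order on average. Where on the path does that place the saddle point? The blind forecast that the transition state would be early holds: the saddle point is early.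

How high is it? A convention is needed here: barriers are counted from the separated molecules; unless something else is named they are given in free energy (harmonic, 1 M), in the gas phase, at B3LYP-D3(BJ)/def2-TZVP//B3LYP-D3(BJ)/def2-SVP. What does it cost to bend each molecule into shape, and what comes back? In the calculation, the 24.8 kcal/mol of electronic energy to distort partner A, the 11.3 kcal/mol of electronic energy to distort partner B and the electronic interaction energy of -22.9 kcal/mol between them add up to the barrier of 13.2 kcal/mol in electronic energy above the separated molecules at B3LYP-D3(BJ)/def2-SVP in the gas phase. Does a surrounding medium matter? In the polar case, going from the gas phase to the SMD (solvation model based on density) continuum model of acetonitrile at B3LYP-D3(BJ)/def2-SVP, in electronic energy, moves the barrier, counted from the separated molecules, by 0.5 kcal/mol, which counts as about the same. The free energy remains to be asked for, and the computed climb is a 31.0 kcal/mol barrier in free energy (harmonic, 1 M) above the separated molecules at B3LYP-D3(BJ)/def2-TZVP//B3LYP-D3(BJ)/def2-SVP in the gas phase. The blind forecast of 26.0 kcal/mol for the barrier in free energy (harmonic, 1 M) above the separated molecules at B3LYP-D3(BJ)/def2-TZVP//B3LYP-D3(BJ)/def2-SVP in the gas phase lies 5.0 kcal/mol under the calculated value.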